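Question: when these two molecules combine, which bonds change between which atoms, and how far and which way is the barrier of the step corrected?

`C/[CH:1]=[CH:8]/N` is an enamine: a methyl group sits on C1, an amino group on C8, one hydrogen on each, and the two groups stand trans across the double bond between these carbons. `N/[CH:9]=[N:6]\O` is an amidoxime: an amino group and one hydrogen sit on C9, a hydroxyl group sits on N6, and these two groups stand cis across the double bond between C9 and N6. The reaction as drawn is `C/[CH:1]=[CH:8]/N.N/[CH:9]=[N:6]\O>>C[C@H:1]1[C@H:9](N)[N:6](O)[C@@H:8]1N`. The class of this step gathers steps that start from two molecules, drawn from a public data set and recomputed at one level, in each of which, as here, a carbon-carbon bond forms, a carbon-nitrogen bond forms, a carbon-carbon double bond becomes a single bond and a carbon-nitrogen double bond becomes a single bond. The class takes in which changing bonds share an atom and leaves out all else in a structure; in size the members go up to 10 non-hydrogen atoms.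

C1-C9 forms, joining the methyl-bearing carbon of the enamine to the amino-bearing carbon of the amidoxime. C8-N6 forms, joining the amino-bearing carbon of the enamine to the nitrogen that carries the hydroxyl group. C8-C1 drops to a single bond, and C9-N6 drops to a single bond. The product `C[C@@H:1]1[C@@H:8](N)[N:6](O)[C@H:9]1N` is an azetidine whose new ring runs through C1, C9, N6 and C8. In it, N6 bears the hydroxyl group and stands between the two amino-bearing carbons, C8 and C9, while C1 bears the methyl group. C1, C8 and C9 are now stereocentres, each drawn with a defined configuration.

The two barriers are taken from the separated molecules; one level serves throughout, B3LYP-D3(BJ)/def2-SVP, for geometries and harmonic frequencies too; free energies are for ideal gases at 1 atm each, 298.15 K; in this class two molecules meet at the saddle point. From electronic to Gibbs free energy a barrier adds three changes: zero-point energy, thermal enthalpy, and entropy times minus the temperature. The electronic barrier of this step, 48.6 kcal/mol, becomes 61.5 kcal/mol in free energy: the correction amounts to +12.9 kcal/mol. Two molecules become one unit at the saddle point, so free motion turns into vibration: the entropy term alone comes to +13.0 kcal/mol. 82 steps counted for the class: a median correction of +13.4 kcal/mol, four in five between +12.1 kcal/mol and +14.4 kcal/mol; this step's correction lies inside that range. On a further step of the class add 13.4 kcal/mol to the electronic barrier and keep a margin of 1.3 kcal/mol: that held in at least four of five counted steps. This step's own sum, 62.0 kcal/mol, misses the computed 61.5 kcal/mol by 0.5 kcal/mol: inside the margin.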